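`c1[c:6]([CH2:5]S(=O)(N2CCN(CC2)C(=O)c2ccc(-c3nc4c(c([nH]3)=O)cccc4)cc2)=O)cccc1.c1cc2c(cc1)C([N:2](C2=O)[O:8])=O`

What barrier does the step drawn here have, and how long are C5-H5 and H5-O8 at its transition state?

The drawn reaction is `c1[c:6]([CH2:5]S(=O)(N2CCN(CC2)C(=O)c2ccc(-c3nc4c(c([nH]3)=O)cccc4)cc2)=O)cccc1.c1cc2c(cc1)C([N:2](C2=O)[O:8])=O>>c1c(-c2nc3c(c(=O)[nH]2)cccc3)ccc(C(=O)N2CCN(CC2)S([CH:5][c:6]2ccccc2)(=O)=O)c1.C1(c2ccccc2C([N:2]1[OH:8])=O)=O`. On the left, the substrate has a methylene carbon, C5, that is bonded to the sulfonyl sulfur, to C6 of a phenyl ring, to one further hydrogen and to H5. The sulfonyl group sits on a piperazine nitrogen, and the other piperazine nitrogen carries an aryl amide. The phthalimide oxyl has its radical oxygen, O8, bonded to the ring nitrogen N2. On the right, C5-H5 is gone and H5-O8 is a new bond. O8 now carries the former H5 as a hydroxyl group on N2, and C5 is a radical centre with one hydrogen left.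

Read left to right, the step is a hydrogen atom transfer to the phthalimide N-oxyl radical.

The forecaster had the structures, the changing bonds, the method and what was asked, but no number. The forecaster reasoned that the distant quinazolinone, the aryl amide and the piperazine should be spectators. It expected the phenyl ring to stabilise the developing radical at C5 by delocalisation, though only partly at the saddle point. The forecaster argued that the transition state should benefit from partial positive charge on the carbon, with charge flowing toward the electrophilic oxyl. It reasoned that the sulfonyl group would oppose that flow, and it concluded that the barrier should lie somewhat above that of a simple alkylbenzene. The forecaster judged the carbon-hydrogen bond being broken and the oxygen-hydrogen bond being formed to be of similar strength. It reasoned that both should be stretched by similar fractions at the saddle point. The forecaster assumed that the oxygen-hydrogen bond would be intrinsically the shorter of the two, and it expected the absolute distances to differ.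

Barriers count from the complex of both partners, in gas-phase electronic energy. The energies and geometries rest on the neural network potential OrbMol v2. The potential aims to copy ωB97M-V/def2-TZVPD. A small network taught on similar steps at the potential's target DFT level corrected the electronic energies.

This step has a 26.9 kcal/mol barrier. The blind forecast of 15.0 kcal/mol for the barrier lay 11.9 kcal/mol too low. Its energy balance appears as a reaction energy that comes to 8.9 kcal/mol from the first minimum to the last, with the products together as one complex. At this level, and between these complexes, the step lies further uphill than the forecaster's judgement of similar bond strengths would suggest. The barrier is counted from one arrangement and conformer of the partners, and a lower one may exist.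

Now the geometry. Beside the reacting hydrogen, the bond from the radical carbon to the ring shows a C5-C6 separation of 1.50 Å at the start of the path, C5-C6 at 1.46 Å in the transition structure and C5-C6 at 1.41 Å at the path's product end. On the oxyl side, the computation shows N2-O8 measuring 1.25 Å at the start of the path, N2-O8 at 1.32 Å in the transition state and N2-O8 at 1.37 Å at the product end.

The new bond to oxygen shows H5-O8 of length 0.98 Å at the product end of the path and H5-O8 at 1.21 Å at the transition state. The guess of 1.21 Å for H5-O8 turned out right to the printed digit. The bond that breaks shows C5-H5 measuring 1.09 Å in the path's first minimum and C5-H5 at 1.34 Å at the transition state. The guess of 1.30 Å for C5-H5 lay 0.04 Å too short. Zero-point energy is not part of the electronic energies, while a hydrogen moves in this step.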